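I start with what the drawing shows. The reactant is `C=CC[C@@H](C=C)C1CC1`, with labels `C1CC1[C@@H:2]([CH2:3][CH:6]=[CH2:8])[CH:5]=[CH2:1]`. C2 is a saturated carbon and it carries three groups: a cyclopropyl ring, a vinyl group made of C5 and C1, and an allyl arm made of C3, C6 and C8. I count the chain from C1 through C5, C2, C3 and C6 to C8. That is six carbons with a double bond at each end and the single bond C3-C2 in the middle. The termini C1 and C8 are plain methylene ends.

The product is `C1CC1/[CH:2]=[CH:5]\[CH2:1][CH2:8][CH:6]=[CH2:3]`. I compare the two drawings bond by bond. C3-C2 breaks. C8-C1 forms. C2-C5 rises to a double bond. C6-C3 rises to a double bond. C5-C1 drops to a single bond. C8-C6 drops to a single bond. The cyclopropyl ring stays on C2 and now stands on an alkene carbon. The reacting atoms form a ring of six in the transition state, and its shape is a chair.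

What would one expect from the structures alone? The forecaster reasoned that a shift of this kind through a chair would make and break its bonds in a single event through one transition state. It thought that the cyclopropyl ring would stabilize the character developing at C2 as the old bond stretches. The forecaster argued that the new bond would join two unsubstituted ends and would have no such help. The forecaster concluded that C3-C2 would therefore change before C8-C1. The saddle point was expected to lie midway along the path. For the height, the forecaster assumed the usual cost of a plain hydrocarbon shift of this type, and it reasoned that the ring on C2 would take something off that cost.

Now I walk the path. I fix my terms before any number: by bond order is meant the Wiberg bond order in the IAO basis, by charge the IAO charge. And for the energies, the level is B3LYP-D3(BJ)/def2-SVP in the gas phase and the energies are given in electronic energy, unless something else is named; a barrier is counted from the minimum at the reactant end of the path.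

I look at the two sigma bonds at the reactant end of the stretch. The calculation gives that at 1% of the stretch of the path in which the bonds change the electronic energy at B3LYP-D3(BJ)/def2-SVP in the gas phase is 10.6 kcal/mol above the minimum at the reactant end of the path, with C8-C1 at 2.63 Å (bond order 0.05), C3-C2 at 1.60 Å (0.92).

Where is the top? According to the calculation, the transition state lies at 51% of the stretch of the path in which the bonds change. On that placement: the blind forecast that the transition state would be central holds: judged by how far the bond changes have come, the transition state is central.

How high is it? The calculation gives a barrier of 31.5 kcal/mol in electronic energy above the minimum at the reactant end of the path at B3LYP-D3(BJ)/def2-SVP in the gas phase. A second level on the same geometry gives a barrier of 37.8 kcal/mol in electronic energy above the minimum at the reactant end of the path at ωB97M-V/def2-TZVP//B3LYP-D3(BJ)/def2-SVP in the gas phase. On the height: the blind forecast of 31.0 kcal/mol for the barrier in electronic energy above the minimum at the reactant end of the path at B3LYP-D3(BJ)/def2-SVP in the gas phase came out 0.5 kcal/mol too low, which counts as a hit.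

Next I ask how the two sigma bonds share the stretch. For the old bond, C3-C2 reaches half of its change at 49% of the stretch of the path in which the bonds change. For the new bond, C8-C1 reaches half of its change at 54% of that stretch. On the sequence: the blind forecast that C3-C2 would change before C8-C1 along the path stays open: the calculation does not settle it.

How many stages does the path have? On that count: the forecast that the path would run in one stage holds: the path has a single stage.

I finish at the product end and look at the same two distances again. In the calculation, at 99% of the stretch of the path in which the bonds change the electronic energy at B3LYP-D3(BJ)/def2-SVP in the gas phase is 10.3 kcal/mol above the minimum at the reactant end of the path, with C8-C1 at 1.61 Å (bond order 0.93), C3-C2 at 2.56 Å (0.06).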